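`C[SiH:1](C)[CH2:3][C:2](c1ccccc1)=[O:6]>>C[SiH:1](C)[O:6][C:2](c1ccccc1)=[CH2:3]`

`C[SiH:1](C)[CH2:3][C:2](c1ccc(C=O)cc1)=[O:6]>>C[SiH:1](C)[O:6][C:2](c1ccc(C=O)cc1)=[CH2:3]`

As drawn, from left to right, either reaction is a 1,3-shift of a silyl group from carbon to oxygen.

One group separates the two structures: the hydrogen member has a hydrogen on the benzene ring at the para position, and the formyl member has a formyl group at that position. Para here is counted from the ring carbon bonded to C2. Each reactant is an aryl ketone. Its carbonyl carbon C2 holds the ring, the oxygen O6 and the methylene carbon C3. C3 is bonded in turn to the silicon Si1, which also carries two methyl groups and a hydrogen of its own. In both reactions the Si1-O6 bond forms and the Si1-C3 bond breaks, C3-C2 rises to a double bond, and C2-O6 drops to a single bond. The changed group sits on none of the reacting atoms and on no atom next to one: it stands further off, straight across the ring. The carbon-oxygen double bond of the formyl group stays as drawn. Each product is a silyl enol ether: C2 holds the ring, O6 and a terminal methylene, C3, and O6 is bonded to Si1. The ring of the formyl member's product still carries its formyl group at the para position.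

A gap is called only where it is larger than 1.0 kcal/mol; for either member a barrier is the height above the reactant at its lowest located minimum; both kinds of energy rest on the geometries computed at B3LYP-D3(BJ)/def2-SVP, and the harmonic frequencies are computed there too; every barrier below is computed at B3LYP-D3(BJ)/def2-SVP in the gas phase; the free energies are for 298.15 K, each molecule taken as an ideal gas at 1 atm.

In electronic energy one finds a barrier of 31.9 kcal/mol for the hydrogen member and of 33.0 kcal/mol for the formyl member: the two lie 1.1 kcal/mol apart, and the hydrogen member has the lower barrier.

In free energy the calculation gives 31.7 kcal/mol for the hydrogen member and 33.5 kcal/mol for the formyl member: the hydrogen member has the lower barrier, by 1.8 kcal/mol.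

The hydrogen member's barrier moves by -0.2 kcal/mol from electronic energy to free energy, the formyl member's by +0.5 kcal/mol; the formyl member's barrier less the hydrogen member's makes a gap of +1.1 kcal/mol before the change and of +1.8 kcal/mol after, a move of 0.7 kcal/mol.

Over 196 counted pairs, made of 185 reactions of this class, a barrier's move has a median size of 0.4 kcal/mol, a gap's move one of 0.5 kcal/mol, and eight of ten gaps move by no more than 0.9 kcal/mol; where the gap is called in electronic energy, in 127 pairs, the order holds in free energy in 105, turns in none and is too close to call in 22; the count takes in this pair too.

Turning to a further pair of the class, take the gap in electronic energy as the estimate of the gap in free energy, usually to within 0.9 kcal/mol; a barrier by itself moves by 0.4 kcal/mol in the median, no further than a gap (0.5 kcal/mol); what is counted is what the change of the kind of energy does to a pair's gap, not the error of the harmonic treatment.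

Here the gap moves by 0.7 kcal/mol, which is within the allowance of 0.9 kcal/mol; the hydrogen member has the lower barrier in electronic energy and in free energy alike: the order holds.

How often such an estimate holds was counted on some computed cases of the class; for further cases it may hold less often.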